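Student: How do these two molecules end up as one ring, and what do the atoms do on the way?

Tutor: Let us begin with the bonds that have to be made: in `[CH:7]#[N+:3][CH2-:2].C=CC[CH:1]=[CH2:8]>>C=CC[C@H:1]1[CH:7]=[N:3][CH2:2][CH2:8]1`, C7-C1 and C2-C8 are the two new bonds, and C1-C8 drops to a single bond. Now take the partners one at a time. In `[CH:7]#[N+:3][CH2-:2]`, C7 carries one hydrogen and a triple bond to N3, and N3 bears a formal positive charge. N3 is joined to C2, a methylene end with a formal negative charge. The other partner, `C=CC[CH:1]=[CH2:8]`, is a chain of five carbons with a double bond at each end. C1 and C8 make up one of those double bonds. The second double bond, at the other end of the chain, is drawn alike on both sides of the arrow.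

The product, `C=CC[C@H:1]1[CH:7]=[N:3][CH2:2][CH2:8]1`, has a five-membered ring. Walk round it from C1 and you meet C7, N3, C2 and C8, and then you are back at C1. In that drawing C7 has a double bond to N3, and the formal charges are gone.

The step drawn here, read from left to right, is a 1,3-dipolar cycloaddition of a nitrile ylide to an alkene.

The drawing leaves several things open, and we can take them one at a time as we move along the path. Two conventions come in here, so that every later value is clear to you. Here the level is B3LYP-D3(BJ)/def2-SVP in the gas phase, energies are told in electronic energy and a barrier is measured from the complex of the two partners, save where something else is named. By bond order is meant the Wiberg bond order in the IAO basis. The path runs in one stage.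

Keep your eye on two pairs of atoms, C7 with C1, and C2 with C8. 24% into the stretch of the path in which the bonds change, the electronic energy at B3LYP-D3(BJ)/def2-SVP in the gas phase stands at 8.0 kcal/mol above the complex of the two partners; C7-C1 is 2.55 Å long (bond order 0.15), C2-C8 is 2.58 Å long (0.14).

Where does the transition state lie? The transition state lies at 35% of the stretch of the path in which the bonds change.

How high is it? The calculation gives a 9.1 kcal/mol barrier above the complex of the two partners, in electronic energy at B3LYP-D3(BJ)/def2-SVP in the gas phase. Beside it stands an 11.2 kcal/mol barrier above the complex of the two partners, in electronic energy at ωB97M-V/def2-TZVP//B3LYP-D3(BJ)/def2-SVP in the gas phase.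

How far have the bond changes come at that point? Judged by how far the bond changes have come at the transition state, 25% on average (under 40% early, over 60% late), the transition state is early; the per cent of the stretch says where it lies on the way, which is another measure.

Which of the two new bonds has come further there? At the transition state, C2-C8 and C7-C1 are about equally far along.

And do C7-C1 and C2-C8 change together along the path, or one after the other? Along the path C2-C8 and C7-C1 change together.

Where does each of them reach the midpoint of its change? C7-C1 reaches half of its change at 54% of the stretch of the path in which the bonds change, and C2-C8 reaches half of its change at 51% of that stretch.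

Go on along the path and read C7-C1 and C2-C8 once more. 97% into the stretch of the path in which the bonds change, the electronic energy at B3LYP-D3(BJ)/def2-SVP in the gas phase stands at 50.9 kcal/mol below the complex of the two partners; C7-C1 is 1.72 Å long (bond order 0.91), C2-C8 is 1.72 Å long (0.94). The point at 97% of that stretch is not the path's end: its energy stands 16.2 kcal/mol above the minimum at the product end of the path. The step has a reaction energy that comes to -67.1 kcal/mol between the minima at the two ends of the path, in electronic energy at B3LYP-D3(BJ)/def2-SVP in the gas phase.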